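Both reactions pair propene, `C=CC`, with an isocyanate, and both give an unsaturated amide as a single product molecule. The labelled equation of the 1-iminoethyl member is `[H]/N=C(/C)[N:8]=[C:4]=O.C=[CH:5]C>>[H]/N=C(/C)[NH:8][C:4](=O)[C:5](=C)C`, and that of the 2-aminopropan-2-yl member is `CC(C)(N)[N:8]=[C:4]=O.C=[CH:5]C>>C=[C:5](C)[C:4](=O)[NH:8]C(C)(C)N`. In the alkene, C5 is the middle carbon: it bears the methyl group, the methylene end and H5. In the isocyanate, C4 stands between N8 and the oxygen atom. Setting reactants beside product, C4-C5 forms, N8-H5 forms and C5-H5 breaks, while N8-C4 drops to a single bond. The four reacting atoms C4, C5, H5 and N8 make up a ring of four atoms at the transition state.

The one change sits on N8, an atom that itself receives a new bond and is the neighbour of C4. In `[H]/N=C(/C)[N:8]=[C:4]=O` the carbon attached to N8 carries a methyl group and is doubly bonded to an imine nitrogen. In `CC(C)(N)[N:8]=[C:4]=O` the carbon attached to N8 is saturated and carries two methyl groups and an amino group. Propene is identical in the two members.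

The forecaster reasoned that C4 accepts electron density from the alkene, and that a group on N8 which withdraws electrons by conjugation would stabilise the transition state. It expected the double bond of the 1-iminoethyl group to pull density away from the isocyanate unit and to make C4 a stronger electrophile. The negative charge growing on N8 would, in the forecaster's view, be spread over the imine unit. The saturated group was expected to donate density to N8 and to hamper the approach of H5. The forecaster expected the 1-iminoethyl member to have the lower barrier, by a moderate margin.

For the energies, the level is B3LYP-D3/TZVP in the gas phase and the energies are given in electronic energy, unless something else is named; a barrier is counted from the separate reactants, each as the data set optimised it on its own. The energies are the RGD1 data set's own, at B3LYP-D3/TZVP; the set assigned each saddle point to its reaction with a trained classifier and reports no path followed from any of them at a DFT level; bond orders and charges are ours, at B3LYP-D3(BJ)/def2-SVP on the data set's geometries. On the ranking of the two members, the blind forecast that the 1-iminoethyl member would have the lower barrier holds: the barrier in electronic energy at B3LYP-D3/TZVP in the gas phase (above the separate reactants, each as the data set optimised it on its own) for the 1-iminoethyl member, 58.1 kcal/mol, is lower than that for the 2-aminopropan-2-yl member, 60.5 kcal/mol. The blind forecast of 3.0 kcal/mol for the gap by which the 1-iminoethyl member would lie below the other, both barriers taken in electronic energy at B3LYP-D3/TZVP in the gas phase (above the separate reactants, each as the data set optimised it on its own), came out 0.6 kcal/mol too large, which counts as a hit. From one member to the other, the barrier in electronic energy at B3LYP-D3/TZVP in the gas phase (above the separate reactants, each as the data set optimised it on its own) of the 1-iminoethyl member lies 2.4 kcal/mol below that of the 2-aminopropan-2-yl member.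

The transition states are then set side by side, for which charges are IAO charges and bond orders are Wiberg bond orders in the IAO basis, at B3LYP-D3(BJ)/def2-SVP on the data set's geometries. The varied group stands on N8. The bond to ask about next is N8-H5: at the transition state of the 1-iminoethyl member, N8-H5 is less advanced than C4-C5, and at the transition state of the 2-aminopropan-2-yl member, N8-H5 is less advanced than C4-C5. For the bond that gives up H5, at the transition state of the 1-iminoethyl member, C5-H5 is less advanced than C4-C5. As to the position of the saddle point, the transition state is central in both members. Across the ring, the two members are about the same in the share of its change in bond order that C4-C5 has made, the share of its change in bond order that N8-H5 has made, the share of its change in bond order that C5-H5 has made, the charge on C5, the charge on H5 and the charge on C4, all at the transition state. The atom that carries the varied group stands apart: the charge on N8 at the transition state of the 2-aminopropan-2-yl member, -0.46 e, is more negative than that at the transition state of the 1-iminoethyl member, -0.43 e. On the product side, the reaction energy in electronic energy at B3LYP-D3/TZVP in the gas phase (between the molecules of the two sides, each as the data set optimised it on its own) for the 2-aminopropan-2-yl member, -14.7 kcal/mol, is higher than that for the 1-iminoethyl member, -18.2 kcal/mol.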